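Notes to self: one nitrone, one terminal olefin, four ways to join them. In `[CH2:8]=[N+:4]([O-:7])CC`, C8 is a bare methylene end, double-bonded to N4. N4 carries the ethyl group and O7, with the positive formal charge on N4 and the negative one on O7. In `[CH2:9]=[CH:1]CC#N`, C9 is a bare methylene end as well, C1 bears the cyanomethyl group, and C1-C9 is the double bond. Among the reacting carbons, C1 is the one with a substituent.

The fork comes in two modes. Either C8-C1 forms and O7-C9 forms, which puts the cyanomethyl group on a ring carbon between two methylene groups, as in `CC[N:4]1[CH2:8][C@@H:1](CC#N)[CH2:9][O:7]1`. That is the substituted carbon at carbon. Or C8-C9 forms and O7-C1 forms, which puts the cyanomethyl group on the ring carbon bonded to oxygen, as in `CC[N:4]1[CH2:8][CH2:9][C@@H:1](CC#N)[O:7]1` and `CC[N:4]1[CH2:8][CH2:9][C@H:1](CC#N)[O:7]1`. That is the substituted carbon at oxygen. In every case C8-N4 drops to a single bond and C1-C9 drops to a single bond. Each mode has an exo and an endo path, and in all four the reacting atoms form a ring of five atoms at the transition state. Both carbon-at-carbon paths reach the same drawn product, while the two drawn carbon-at-oxygen products are mirror images; the drawn configuration at C1 is arbitrary, as each path gives both enantiomers.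

The forecaster reasoned that bond formation should be easier at C9 than at C1. It reasoned that C8 should bond to C9 and that O7 should close onto C1. The forecaster argued that both paths with C8 bonded to C1 would lie higher, because C8 would be forced onto the substituted carbon. The forecaster expected that exo would lie slightly below endo in both modes, because endo would bring the cyanomethyl group near the ethyl group. The forecaster expected that the gap between the modes would exceed the gap between endo and exo. The forecaster expected that the barriers would rise in this sequence: exo at oxygen, endo at oxygen, exo at carbon, endo at carbon.

The level is ωB97M-V/def2-TZVP//B3LYP-D3(BJ)/def2-SVP in the gas phase and the energies are given in electronic energy, unless something else is named; a barrier is counted from the separated molecules. The blind forecast that the barriers would rise in the order the exo substituted carbon at oxygen path, the endo substituted carbon at oxygen path, the exo substituted carbon at carbon path and the endo substituted carbon at carbon path does not hold: in rising order of the barrier in electronic energy above the separated molecules at ωB97M-V/def2-TZVP//B3LYP-D3(BJ)/def2-SVP in the gas phase: the exo substituted carbon at oxygen path, 8.9 kcal/mol; the endo substituted carbon at oxygen path, 11.4 kcal/mol, and the endo substituted carbon at carbon path, 12.0 kcal/mol, about the same; the exo substituted carbon at carbon path, 13.1 kcal/mol.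

Now each transition state in turn. By bond order is meant the Wiberg bond order in the IAO basis, by charge the IAO charge, at B3LYP-D3(BJ)/def2-SVP. Beginning with the bond changes, on average the two forming bonds stand at 40% of their change in bond order at the transition state of the exo substituted carbon at carbon path, and the transition state of the exo substituted carbon at carbon path is early. At the transition state of the exo substituted carbon at carbon path, C8-C1 and O7-C9 are about equally far along, with a synchronicity of 0.97 at the transition state of the exo substituted carbon at carbon path. Over the old double bond the charges come to -0.18 e on C1 at the transition state of the exo substituted carbon at carbon path and -0.22 e on C9, with -0.42 e on O7 beside them.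

Next case: on average the two forming bonds stand at 39% of their change in bond order at the transition state of the endo substituted carbon at oxygen path, and the transition state of the endo substituted carbon at oxygen path is early. This structure comes with a synchronicity of 0.91 at the transition state of the endo substituted carbon at oxygen path, and its charges over the old double bond are -0.33 e on C9 at the transition state of the endo substituted carbon at oxygen path and -0.07 e on C1.

Third case: on average the two forming bonds stand at 38% of their change in bond order at the transition state of the exo substituted carbon at oxygen path, and the transition state of the exo substituted carbon at oxygen path is early. Here the calculation has a synchronicity of 0.91 at the transition state of the exo substituted carbon at oxygen path, and the charges over the old double bond are -0.33 e on C9 at the transition state of the exo substituted carbon at oxygen path and -0.08 e on C1.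

Last case: on average the two forming bonds stand at 40% of their change in bond order at the transition state of the endo substituted carbon at carbon path, and the transition state of the endo substituted carbon at carbon path is central. This one has a synchronicity of 0.95 at the transition state of the endo substituted carbon at carbon path, and over the old double bond sit -0.18 e on C1 at the transition state of the endo substituted carbon at carbon path and -0.22 e on C9.

Setting the two carbon-at-oxygen paths side by side, the barrier in electronic energy above the separated molecules at ωB97M-V/def2-TZVP//B3LYP-D3(BJ)/def2-SVP in the gas phase of the endo substituted carbon at oxygen path lies 2.5 kcal/mol above that of the exo substituted carbon at oxygen path. The exo substituted carbon at oxygen path is favoured over the endo substituted carbon at oxygen path, of the paths computed. Across the modes in exo form, the barrier in electronic energy above the separated molecules at ωB97M-V/def2-TZVP//B3LYP-D3(BJ)/def2-SVP in the gas phase of the exo substituted carbon at carbon path lies 4.2 kcal/mol above that of the exo substituted carbon at oxygen path. The four paths span a range of 4.2 kcal/mol between the lowest and the highest value of the barrier in electronic energy above the separated molecules at ωB97M-V/def2-TZVP//B3LYP-D3(BJ)/def2-SVP in the gas phase in the series.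

Turning to the products as computed, in rising order of the reaction energy in electronic energy between the separate, relaxed molecules of the two sides at ωB97M-V/def2-TZVP//B3LYP-D3(BJ)/def2-SVP in the gas phase: the endo substituted carbon at oxygen path, -36.4 kcal/mol, and the exo substituted carbon at oxygen path, -36.4 kcal/mol, about the same; the endo substituted carbon at carbon path, -33.7 kcal/mol, and the exo substituted carbon at carbon path, -33.7 kcal/mol, about the same. Does the reaction energy go along with the barrier here? Among the four paths, in every pair that differs in both, the lower barrier in electronic energy above the separated molecules at ωB97M-V/def2-TZVP//B3LYP-D3(BJ)/def2-SVP in the gas phase goes with the lower reaction energy between the separate, relaxed molecules of the two sides; in two further pairs the barrier differs though the reaction energy does not.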